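Which bonds change in the reaction `c1coc([C:4]([CH:9]=[CH2:1])=[O:6])c1.C1C[CH:5]=[CH:3]1>>c1coc([C:4]2=[CH:9][CH2:1][C@H:3]3CC[C@H:5]3[O:6]2)c1`, and what is its barrier in two kinds of calculation?

In `c1coc([C:4]([CH:9]=[CH2:1])=[O:6])c1`, C4 is a carbonyl carbon: it carries O6 through a double bond, a furan ring through the ring carbon next to the furan oxygen, and C9. C9 bears one hydrogen and is doubly bonded to C1, a methylene end. The furan ring lies outside the reacting atoms and is drawn unchanged on both sides. In `C1C[CH:5]=[CH:3]1`, C3 and C5 are the two doubly bonded carbons of a four-membered ring; each bears one hydrogen and one ring methylene group, and these two methylene groups are bonded to each other.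

As drawn, from left to right, this step is a hetero-Diels-Alder reaction of a heterodiene with an alkene.

O6, C4, C9 and C1 make up the heterodiene, a chain of a double, a single and a double bond; C3 and C5 are the alkene. Two bonds form: C1-C3 joins the methylene end to one alkene carbon, and O6-C5 joins the carbonyl oxygen to the other. C3-C5 drops to a single bond. C4-O6 drops to a single bond, C1-C9 drops to a single bond, and C9-C4 rises to a double bond. At the saddle point the reacting atoms form a ring of six atoms, and the transition state is endo. The product has a new ring through O6, C4, C9, C1, C3 and C5, fused to the four-membered ring at C3 and C5. C4 now bears the furan ring and O6 as a ring ether oxygen, C1 is a ring methylene group, and C3 and C5 are stereocentres.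

Electronic energies in the gas phase, barriers from the separated molecules; both levels on geometries from B3LYP-D3(BJ)/def2-SVP. Between B3LYP/def2-SVP and B3LYP-D3(BJ)/def2-SVP this step's barrier moves by -8.1 kcal/mol: from 21.5 kcal/mol to 13.4 kcal/mol. Eight of ten of the 153 steps of its class computed alike show a move between -8.5 kcal/mol and -6.5 kcal/mol, with a median of -7.4 kcal/mol: this step lies inside that span. For a next step of this class computed alike: add the class's median to the barrier at B3LYP/def2-SVP and allow for 1.1 kcal/mol: so near the sum came to the barrier at B3LYP-D3(BJ)/def2-SVP in eight of ten or more of these steps. For this step too the sum came within the allowance: 14.1 kcal/mol, 0.7 kcal/mol from its barrier at B3LYP-D3(BJ)/def2-SVP.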